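Look at the reactant `C[N:3]([NH:8]N)[CH2:5][CH:7]=O` before you think about any energy. N3 is a nitrogen with three neighbours: a methyl group, the methylene carbon C5 and the nitrogen N8. N8 bears one hydrogen and a terminal amino group. C5 is bonded in turn to C7, the carbon of a formyl group. Now set the product `C[N:3]([CH:7]=O)[CH2:5][NH:8]N` beside it. The methyl group still sits on N3, and N3 is still bonded to C5. What has changed? The formyl carbon now sits on N3, and N8 with its amino group now sits on C5.

Which bonds does that take? Two bonds form and two break. C5-N8 forms and N3-C7 forms. C5-C7 breaks and N3-N8 breaks. The four reacting atoms N3, C5, C7 and N8 make a ring of four atoms at the transition state.

What would you guess from the drawing alone? A forecaster who saw only the structures pictured both groups changing places at once. It reasoned that breaking a carbon-carbon and a nitrogen-nitrogen bond in one four-membered arrangement should keep the barrier high. The forecaster thought the weak nitrogen-nitrogen bond and a product expected to lie below the reactant would take something off that height. For the two forming bonds, the forecaster argued that the lone pair on N3 could reach for the carbonyl carbon C7 as an amine reaches for an aldehyde. The forecaster held that N8 would face a saturated methylene carbon at C5, a poorer place to attack. It therefore expected N3-C7 to be the forming bond further along and expected C5-N8 to be still long at the energy maximum.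

Now the geometry of the saddle point. The calculation gives C5-N8 at 2.55 Å and N3-C7 at 1.48 Å and C5-C7 at 2.15 Å and N3-N8 at 1.61 Å at the transition state. For the bond to the methylene carbon, the forecast of 2.05 Å for C5-N8 came out 0.50 Å too short. For the bond to the formyl carbon, the forecast of 1.85 Å for N3-C7 came out 0.37 Å too long.

How far has each bond come? A word on the quantities: charges are IAO charges and bond orders are Wiberg bond orders in the IAO basis, at B3LYP-D3(BJ)/def2-SVP on the data set's geometries. For the formyl group and its two partners the calculation finds that N3-C7 has made 71% of its change in bond order at the transition state, and C5-C7 has made 71% of its change in bond order. For N8 and its two partners it finds that C5-N8 has made 12% of its change in bond order, and N3-N8 has made 25% of its change in bond order. On the two forming bonds set against each other: the blind forecast that N3-C7 would be further along than C5-N8 at the transition state holds: at the transition state, C5-N8 is less advanced than N3-C7. What does C5 look like while it holds neither partner tightly? The calculation puts a charge of -0.52 e on C5 at the transition state, next to a charge of 0.28 e on C7. How evenly do the four changes share the work? The calculation gives a synchronicity of 0.61 at the transition state, and on average the four forming and breaking bonds stand at 45% of their change in bond order at the transition state. As for where that places it between the two sides, the saddle point is central.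

Only now do you ask about height. The convention is this: energies are given in electronic energy at B3LYP-D3/TZVP in the gas phase, unless something else is named, and a barrier is counted from the reactant as the data set optimised it on its own. The energies are the RGD1 data set's own, at B3LYP-D3/TZVP; the set assigned the saddle point to this reaction with a trained classifier and reports no path followed from it at a DFT level; bond orders and charges are ours, at B3LYP-D3(BJ)/def2-SVP on the data set's geometries. The calculation gives a 49.1 kcal/mol barrier in electronic energy at B3LYP-D3/TZVP in the gas phase (above the reactant as the data set optimised it on its own). On that number, the blind forecast of 62.0 kcal/mol for the barrier in electronic energy at B3LYP-D3/TZVP in the gas phase (above the reactant as the data set optimised it on its own) came out 12.9 kcal/mol too high. How do the two sides compare? The calculation gives a reaction energy of -38.9 kcal/mol in electronic energy at B3LYP-D3/TZVP in the gas phase (between the molecules of the two sides, each as the data set optimised it on its own). And the way back? For that the calculation gives a reverse barrier of 88.1 kcal/mol in electronic energy at B3LYP-D3/TZVP in the gas phase (above the product as the data set optimised it on its own).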